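Exam question: what does the reaction `C[O:6][C:1]CF.C[SiH:7](C)C>>C[O:6][C@H:1](CF)[Si:7](C)(C)C` do, bond by bond, on its way from the reactant end to the product end, and how high is its barrier?

Answer. As drawn, C1 carries only two groups, the methoxy oxygen O6 and a fluoromethyl group. O6 in turn bears a methyl group, and the fluorine stands on the carbon next to C1. Si7 carries three methyl groups and H7. Two bonds form, C1-Si7 and C1-H7, and one breaks, Si7-H7, and C1 ends with four neighbours.

As drawn, from left to right, this step is an insertion of a singlet carbene into the Si-H bond of a hydrosilane.

From these structures the forecaster expected a single transition state with no intermediate and one continuous stage. The forecaster reasoned that O6 would give its lone pair to the empty orbital on C1 and temper the carbene. It thought the fluoromethyl group would pull the other way and leave C1 moderately electrophilic. The forecaster assumed that H7 would be hydridic and would make the natural first contact with C1. The forecaster pictured Si7 growing electron deficient as H7 bridged toward C1, and it reasoned that the carbene lone pair would then swing in to bind Si7. It concluded that C1-H7 would develop before C1-Si7. The forecaster argued that trading a weak silicon-hydrogen bond for strong carbon-hydrogen and carbon-silicon bonds would release much energy, and it inferred that the transition state would be early, with the bulk of bond formation still to come. The forecaster judged that the oxygen would work against an otherwise easy reaction and that this balance would fix the height of the barrier.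

Now the path itself. What follows is electronic energy at B3LYP-D3(BJ)/def2-SVP in the gas phase wherever nothing else is named, with each barrier counted from the complex of the two partners. Charges are IAO charges and bond orders are Wiberg bond orders in the IAO basis.

For C1, Si7 and H7 on the climb, at 26% of the stretch of the path in which the bonds change the electronic energy at B3LYP-D3(BJ)/def2-SVP in the gas phase is 4.0 kcal/mol above the complex of the two partners, with C1-Si7 at 2.70 Å (bond order 0.13), C1-H7 at 2.07 Å (0.09), Si7-H7 at 1.51 Å (0.81).

Where does the transition state lie? The transition state comes at 44% of the stretch of the path in which the bonds change. The blind forecast that the transition state would be early holds: the three forming and breaking bonds have made 21% of their change in bond order at the transition state, on average: by that measure (under 40% early, over 60% late) it is early; where it lies on the way, in per cent of the stretch, is another measure.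

How high is the barrier? The calculation puts the saddle point at a barrier in electronic energy above the complex of the two partners at ωB97M-V/def2-TZVP//B3LYP-D3(BJ)/def2-SVP in the gas phase that comes to 4.3 kcal/mol. On the energies of the path itself, the same saddle point stands at a barrier in electronic energy above the complex of the two partners at B3LYP-D3(BJ)/def2-SVP in the gas phase that comes to 4.6 kcal/mol. The blind forecast of 7.0 kcal/mol for the barrier in electronic energy above the complex of the two partners at B3LYP-D3(BJ)/def2-SVP in the gas phase came out 2.4 kcal/mol too high.

Next the bond to watch is Si7-H7: at 50% of the stretch of the path in which the bonds change the electronic energy at B3LYP-D3(BJ)/def2-SVP in the gas phase is 4.5 kcal/mol above the complex of the two partners, with C1-Si7 at 2.44 Å (bond order 0.27), C1-H7 at 1.84 Å (0.20), Si7-H7 at 1.55 Å (0.69). The point at 50% of that stretch is not the path's end: its energy stands 74.1 kcal/mol above the minimum at the product end of the path. The whole path has a reaction energy in electronic energy between the minima at the two ends of the path at B3LYP-D3(BJ)/def2-SVP in the gas phase that comes to -69.6 kcal/mol.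

Do the bonds change together or one after the other? The blind forecast that the path would run in one stage holds: along the path the bonds change in one stage. C1-Si7 reaches half of its change at 66% of the stretch of the path in which the bonds change; C1-H7 reaches half of its change at 70% of that stretch; Si7-H7 reaches half of its change at 69% of that stretch. The blind forecast that C1-H7 would change before C1-Si7 along the path stays open: the calculation does not settle it.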